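`CO[C:7]1=[N:5][C@@H:8](C(=O)N(C)C)[CH2:9]1`

As drawn, a methoxy group stands on C7, and a dimethylamide group, attached through its carbonyl carbon, stands on C8. C8 also carries one hydrogen and is the stereocentre of the reactant. C9 is a methylene carbon with two hydrogens and no other group. N5 carries no substituent: its two neighbours are C7 and C8. The reactant `COC1=N[C@@H](C(=O)N(C)C)C1` is a ring of four atoms, three carbons and one nitrogen, and the ring holds one double bond, between carbon and nitrogen. Its labelled form is `CO[C:7]1=[N:5][C@@H:8](C(=O)N(C)C)[CH2:9]1`. In it, C7 is joined to N5 by the double bond and to C9 by a single bond, while C8 stands between N5 and C9. The methoxy oxygen and the amide carbonyl carbon are both attached directly to ring carbons, on opposite sides of the ring nitrogen.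

The step is written `CO[C:7]1=[N:5][C@@H:8](C(=O)N(C)C)[CH2:9]1>>CO[C:7](/[N:5]=[CH:8]/C(=O)N(C)C)=[CH2:9]`. The C9-C8 bond breaks, and the ring opens. C9-C7 rises to a double bond, N5-C8 rises to a double bond, and C7-N5 drops to a single bond. The methoxy group and the dimethylamide group keep their own bonds throughout the drawn change.

The product `[CH2:9]=[C:7](/[N:5]=[CH:8]/C(=O)N(C)C)OC` is an open chain, with a backbone that runs from C9 through C7 and N5 to C8. C9 is now a methylene end, doubly bonded to C7. The methoxy group stays on C7, whose three neighbours in the product are C9, N5 and the methoxy oxygen. The dimethylamide group stays on C8, whose three neighbours are N5, the carbonyl carbon and one hydrogen. The stereocentre of the reactant is gone from the product.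

This reaction's class has a card, which rests on 41 reactions of our own computing; each is, as drawn, a four-electron ring opening of a 1-azetine, and has a path that joins its two ends; all of them are computed here along the path that forms the new carbon-nitrogen double bond in the (E) form, and start from a 2-methoxy-1-azetine with a group at position 4. At ωB97M-V/def2-TZVP//B3LYP-D3(BJ)/def2-SVP in the gas phase, all energies are electronic; a barrier counts from the minimum at the reactant end of the path. On the card the middle eight tenths of the barriers run from 27.7 kcal/mol to 38.9 kcal/mol, around a median of 34.8 kcal/mol. With each member left out in turn, the median of the others misses its barrier by 2.9 kcal/mol on the mean and comes within two kcal/mol for 54% of them. Made without this reaction, the estimate is 34.8 kcal/mol. Calculated, the barrier is 42.8 kcal/mol. Among the card's barriers this one lies over the upper end of the span that holds eight of ten. At 8.0 kcal/mol too low, the estimate's miss is larger than the card's mean error of 2.9 kcal/mol. At the saddle point, for C9-C8 the card's middle eight tenths run from 2.12 Å to 2.17 Å, the card's estimate is 2.16 Å, the calculated length 2.17 Å. Judged by how far the bond changes have come, the transition state is central.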